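Before any energy is quoted, what do the drawn structures alone tell us? The first partner, `c1ccc([CH:6]=[N+:7]=[N-:2])cc1`, carries a phenyl ring and one hydrogen on C6. C6 is joined to N7, which bears the formal positive charge, and N7 is joined to the terminal N2, which bears the formal negative charge. The second partner, `C[C:1]1=[CH:4]C1`, is a ring of three carbon atoms. Its double bond runs from C1, which bears a methyl group, to C4, which bears a hydrogen; the remaining ring member is a methylene group.

The product is `C[C@:1]12C[C@H:4]1[N:2]=[N:7][C@@H:6]2c1ccccc1`. Here C6-C1 forms and N2-C4 forms, which closes a new ring on top of the old small one. C6-N7 drops to a single bond, and C1-C4 drops to a single bond as well. The carbon that carries the phenyl group is thus attached to the carbon that carries the methyl group, while the terminal nitrogen is attached to the carbon with the hydrogen. At the transition state the reacting atoms form a ring of five atoms.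

Drawings say nothing about timing or cost, and a sceptic wants both. Is there an intermediate on the way? Where along the path does the energy peak? How far have the two new bonds come there? How high is the peak?

Two conventions have to be fixed before a single value means anything. For the bonding measures, charges are IAO charges and bond orders are Wiberg bond orders in the IAO basis. For the energies, barriers are counted from the complex of the two partners; unless something else is named they are given in electronic energy, in the gas phase, at B3LYP-D3(BJ)/def2-SVP.

On the matter of an intermediate, the path runs in one stage.

Now the walk from the reactant end. What needs to be known at the start of the stretch is the separation between the two pairs of atoms that are to be joined, and the energy there: at 4% of the stretch of the path in which the bonds change the electronic energy at B3LYP-D3(BJ)/def2-SVP in the gas phase is 8.1 kcal/mol above the complex of the two partners, with C6-C1 at 2.66 Å (bond order 0.06), N2-C4 at 2.57 Å (0.06).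

The next thing to look for is the top of the profile. In the calculation, the transition state lies at 31% of the stretch of the path in which the bonds change, and judged by how far the bond changes have come, the transition state is early. How do the two new bonds stand relative to each other at that place? The bond orders reply that at the transition state, C6-C1 and N2-C4 are about equally far along.

How high is this top? The computed path passes over a 14.2 kcal/mol barrier in electronic energy above the complex of the two partners at B3LYP-D3(BJ)/def2-SVP in the gas phase. A single method is thin ground for a height, and a second one on the same geometry yields a 16.5 kcal/mol barrier in electronic energy above the complex of the two partners at ωB97M-V/def2-TZVP//B3LYP-D3(BJ)/def2-SVP in the gas phase.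

Beyond the top, the question is where each new bond reaches its midpoint. According to the bond orders, C6-C1 is half changed at 47% of the stretch of the path in which the bonds change, and N2-C4 is half changed at 51% of that stretch.

What remains is a look toward the product end, again at the two contacts and at the energy relative to the starting complex: at 77% of the stretch of the path in which the bonds change the electronic energy at B3LYP-D3(BJ)/def2-SVP in the gas phase is 16.2 kcal/mol below the complex of the two partners, with C6-C1 at 1.79 Å (bond order 0.83), N2-C4 at 1.85 Å (0.78).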